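Take the drawing and look at what sits on the reacting atoms: `C[C:2](=[CH2:4])[CH2:8][B-:6](F)(F)[N+:3](C)=[CH2:1]>>C[C:2]([CH2:4][CH2:1][N:3](C)[B:6](F)F)=[CH2:8]`. As drawn, from left to right, this step is a transfer of the allyl group from boron to the imine carbon within the adduct of an allylborane with an imine, over a ring of six, giving an aminoborane.

What do you see on the left? One molecule, the adduct, with formal charges on two neighbouring atoms: minus on boron B6, plus on nitrogen N3. Boron B6 carries two fluorines, and the methylene carbon C8 joins it to the allyl unit. Nitrogen N3 carries a methyl group and has a double bond to C1, a methylene end. Within the allyl unit, C2 carries a methyl group and has a double bond to C4, the other methylene end.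

And on the right? Again one molecule, the aminoborane, this time with no formal charges. Which bond is new? C4-C1 forms, joining the two methylene ends, carbon to carbon. Which bond is gone? C8-B6 breaks, and boron no longer holds the allyl unit. What becomes of the double bonds? C2-C8 rises to a double bond, C4-C2 drops to a single bond, and N3-C1 drops to a single bond. You can now read the product's chain from its open end: C8 is the methylene end of the new alkene, and C1 stands between C4 and N3.

Geometries, harmonic frequencies and energies are all computed at B3LYP-D3(BJ)/def2-SVP in the gas phase; the class is one in which one molecule becomes another; a reaction energy here is the product side's energy less the reactant side's, taken between the reactant and the product, each at its lowest located minimum; 298.15 K, every species an ideal gas at 1 atm; the entropy term means minus the temperature times the entropy of the product side less that of the reactant side, so lost entropy shows as a plus. For this step the calculation gives a reaction energy of -23.3 kcal/mol in electronic energy and of -21.8 kcal/mol in free energy: its correction is +1.5 kcal/mol. The correction splits into +1.8 kcal/mol from zero-point energy and thermal enthalpy and -0.3 kcal/mol from the entropy term. For the 17,607 computed steps of whatever class in which one molecule becomes another, the largest with 26 non-hydrogen atoms, the corrections have their median at +0.1 kcal/mol; -1.6 kcal/mol to +3.1 kcal/mol holds four in five; for a step whose class is not counted, that gives the rule by the count of molecules: the electronic reaction energy as it stands, margin 3.0 kcal/mol. Within the class, over 192 counted steps, the correction has its median at +1.5 kcal/mol; +0.5 kcal/mol to +2.6 kcal/mol holds four of five; this step's own correction lies inside that range. Knowing the class sharpens the estimate: add 1.5 kcal/mol to the electronic reaction energy of a further step to reach the one in free energy, margin 1.1 kcal/mol, and at least four in five of the counted corrections lie that near the median; a margin here is on the correction alone, not on the reaction energy's own accuracy; 1.1 kcal/mol on a median correction of 1.5 kcal/mol: more than half: what the class adds for a further step is the direction of the correction more than a number. On this step the rule by the count of molecules adds nothing: -23.3 kcal/mol against -21.8 kcal/mol computed, 1.5 kcal/mol apart, inside the count's margin of 3.0 kcal/mol. The class's rule on this step: -23.3 kcal/mol plus 1.5 kcal/mol gives -21.8 kcal/mol, which is the computed value to the tenth; on this step the class's rule is the closer of the two.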